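The forecaster saw only the drawn structures, the list of bonds that change, the method and the medium; no energy, no length and no bond order of the calculation was at hand. The reaction is `O/[CH:6]=[CH:9]/O.N[CH:5]=[O:2]>>N[CH:5]1[O:2][CH:9](O)[CH:6]1O`. As for the names used below, partner A is `O/[CH:6]=[CH:9]/O`, which bears C6 and C9, and partner B is `N[CH:5]=[O:2]`, which bears O2 and C5. In partner A each carbon of the double bond carries a hydroxyl group. In partner B the carbonyl carbon C5 carries an amino group. The product `N[CH:5]1[O:2][CH:9](O)[CH:6]1O` is a ring of four atoms, three carbons and one oxygen. To reach it, C5-C6 forms and O2-C9 forms, while C9-C6 drops to a single bond and C5-O2 drops to a single bond.

From these structures the forecaster reasoned that a direct union of two double bonds has no easy route, so the two new bonds should close unevenly. It reasoned that the alkene carbon C6 would reach for the carbonyl carbon C5 in the manner of a nucleophile, and that O2 would swing onto C9 afterwards. The hydroxyl group on C9 was expected to support positive character growing at that carbon, and the hydroxyl group on C6 was expected to make the alkene a stronger nucleophile. The forecaster argued that the amino group on C5 feeds electron density into the carbonyl group, so the carbonyl carbon should accept the attack reluctantly. On the energy, the forecaster concluded that the barrier should remain high despite the polarised partners. On the geometry, the forecaster pictured a carbon-carbon contact already close at the saddle point, and it thought the oxygen-carbon contact would be the longer of the two. The forecaster judged that the cost of building the small ring would push the saddle point toward the product side, and it expected the ring to be largely shaped there.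

The optimised saddle point has its reacting atoms in a ring of four atoms, and its vibrational analysis yields a single imaginary frequency of 804i cm-1. Within that mode, C5-C6 makes up 70% of the stretching of the two forming bonds in the imaginary mode. The carbon-carbon contact comes out as C5-C6 at 1.78 Å at the transition state, against C5-C6 at 1.56 Å at the product end of the path. The blind forecast of 2.00 Å for C5-C6 at the transition state came out 0.22 Å too long. The second contact is found as O2-C9 at 2.22 Å, and the ring is closed with O2-C9 at 1.42 Å at the product end of the path. For this oxygen-carbon distance, the blind forecast of 2.30 Å for O2-C9 at the transition state came out 0.08 Å too long, which counts as a hit.

How far the bonding has moved is a matter of bond orders; by bond order is meant the Wiberg bond order in the IAO basis, by charge the IAO charge, at B3LYP-D3(BJ)/def2-SVP. The two new bonds appear as C5-C6 with a bond order of 0.60 at the transition state and O2-C9 with a bond order of 0.27. The two former double bonds stand as C9-C6 with a bond order of 1.15 and C5-O2 with a bond order of 1.18. Expressed as progress, C5-C6 has made 65% of its change in bond order, whereas O2-C9 has made 28% of its change in bond order. On average the two forming bonds stand at 46% of their change in bond order. Concerning the place of the saddle point on the path, the blind forecast that the transition state would be late does not hold: the saddle point is central.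

The charges tell where the electrons go. O2 is followed through O2 with a charge of -0.47 e at the reactant end of the path and O2 with a charge of -0.65 e at the transition state. C9 is followed through C9 with a charge of -0.04 e at the reactant end of the path and C9 with a charge of 0.22 e at the transition state. Over the whole fragment, partner A has given up 0.31 e of charge at the transition state.

The height of the saddle point remains, and a convention is needed for it: unless something else is named, an energy here is an electronic energy at ωB97M-V/def2-TZVP on geometries from B3LYP-D3(BJ)/def2-SVP in the gas phase, and a barrier is counted from the separated molecules. A split of the energy at the level of the geometry is available: the 18.8 kcal/mol of electronic energy to distort partner A, the 28.4 kcal/mol of electronic energy to distort partner B and the electronic interaction energy of 0.0 kcal/mol between them add up to the barrier of 47.2 kcal/mol in electronic energy above the separated molecules at B3LYP-D3(BJ)/def2-SVP in the gas phase. Between the two fragments, the electronic distortion energy of partner B at B3LYP-D3(BJ)/def2-SVP in the gas phase, 28.4 kcal/mol, is larger than that of partner A, 18.8 kcal/mol. A second functional on the same geometries yields a barrier of 49.5 kcal/mol in electronic energy above the separated molecules at M06-2X/def2-TZVP//B3LYP-D3(BJ)/def2-SVP in the gas phase. The reference method arrives at a barrier of 48.0 kcal/mol in electronic energy above the separated molecules at ωB97M-V/def2-TZVP//B3LYP-D3(BJ)/def2-SVP in the gas phase. The blind forecast of 40.0 kcal/mol for the barrier in electronic energy above the separated molecules at ωB97M-V/def2-TZVP//B3LYP-D3(BJ)/def2-SVP in the gas phase came out 8.0 kcal/mol too low.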